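How high is the barrier for this step, and how far does that number differ from one level of theory to another?

Good question, and we start with the bonds that have to change in `FC(F)[CH2:5][OH:3].Fc1cc(F)cc([N:1]=[CH2:9])c1>>FC(F)[CH:5]=[O:3].Fc1cc(F)cc([NH:1][CH3:9])c1`. H5-C9 and H3-N1 form, while H5-C5 and O3-H3 break. Read the two sides and you see H5 pass from C5 to C9, and H3 pass from O3 to N1. C5-O3 rises to a double bond and C9-N1 drops to a single bond. The alcohol on the left becomes an aldehyde, and the imine becomes an amine.

As drawn, from left to right, this step is an uncatalysed transfer of two hydrogens from an alcohol to an imine.

Now to the calculation. The saddle point and the minima on both sides were optimised at B3LYP-D3(BJ)/def2-SVP, and each further level you meet below is a single point on those structures. Two questions stand open. How high does the saddle point lie above the separated molecules, and what energy lies between the two sides of the reaction? Then comes a third: how far from those numbers does each further level land?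

The level is B3LYP-D3(BJ)/def2-SVP in the gas phase, the energies are given in electronic energy and a barrier is counted from the separated molecules, unless something else is named. The calculation gives a 16.0 kcal/mol barrier above the separated molecules, in electronic energy at B3LYP-D3(BJ)/def2-SVP in the gas phase. For the two sides it finds a reaction energy that comes to -7.0 kcal/mol between the separate, relaxed molecules of the two sides, in electronic energy at B3LYP-D3(BJ)/def2-SVP in the gas phase.

Let us stay with the same functional and change the basis set. Here you get an 18.3 kcal/mol barrier above the separated molecules, in electronic energy at B3LYP-D3(BJ)/6-31G(d)//B3LYP-D3(BJ)/def2-SVP in the gas phase. The two sides come out with a reaction energy that comes to -5.9 kcal/mol between the separate, relaxed molecules of the two sides, in electronic energy at B3LYP-D3(BJ)/6-31G(d)//B3LYP-D3(BJ)/def2-SVP in the gas phase. Put as a shift, with B3LYP-D3(BJ)/def2-SVP as the reference, B3LYP-D3(BJ)/6-31G(d)//B3LYP-D3(BJ)/def2-SVP gives a barrier, counted from the separated molecules, that is 2.3 kcal/mol higher, in electronic energy in the gas phase.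

Next, on that same basis set, comes a further single point. This single point returns a 24.0 kcal/mol barrier above the separated molecules, in electronic energy at B3LYP/6-31G(d)//B3LYP-D3(BJ)/def2-SVP in the gas phase. For the two sides we have a reaction energy that comes to -5.8 kcal/mol between the separate, relaxed molecules of the two sides, in electronic energy at B3LYP/6-31G(d)//B3LYP-D3(BJ)/def2-SVP in the gas phase. As a shift, with B3LYP-D3(BJ)/def2-SVP as the reference, B3LYP/6-31G(d)//B3LYP-D3(BJ)/def2-SVP gives a barrier, counted from the separated molecules, that is 8.0 kcal/mol higher, in electronic energy in the gas phase.

Now we go back to the original basis set and change the functional. Here we find a 14.8 kcal/mol barrier above the separated molecules, in electronic energy at PBE0-D3(BJ)/def2-SVP//B3LYP-D3(BJ)/def2-SVP in the gas phase. The two sides carry a reaction energy that comes to -7.5 kcal/mol between the separate, relaxed molecules of the two sides, in electronic energy at PBE0-D3(BJ)/def2-SVP//B3LYP-D3(BJ)/def2-SVP in the gas phase. Once again as a shift, with B3LYP-D3(BJ)/def2-SVP as the reference, PBE0-D3(BJ)/def2-SVP//B3LYP-D3(BJ)/def2-SVP gives a barrier, counted from the separated molecules, that is 1.2 kcal/mol lower, in electronic energy in the gas phase.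

The final single point has both a different functional and a different basis set. On the saddle point it gives a 26.4 kcal/mol barrier above the separated molecules, in electronic energy at ωB97X-D/def2-TZVP//B3LYP-D3(BJ)/def2-SVP in the gas phase. The two sides show a reaction energy that comes to -6.1 kcal/mol between the separate, relaxed molecules of the two sides, in electronic energy at ωB97X-D/def2-TZVP//B3LYP-D3(BJ)/def2-SVP in the gas phase. And as a shift, with B3LYP-D3(BJ)/def2-SVP as the reference, ωB97X-D/def2-TZVP//B3LYP-D3(BJ)/def2-SVP gives a barrier, counted from the separated molecules, that is 10.4 kcal/mol higher, in electronic energy in the gas phase.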